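Start with what has to be made and broken, label by label, in `C[N:9]=[N+:6]=[N-:5].C[C:7]([N+](=O)[O-])=[CH2:3]>>C[N:9]1[N:6]=[N:5][C@:7](C)([N+](=O)[O-])[CH2:3]1`. The step drawn here, read from left to right, is a 1,3-dipolar cycloaddition of an azide to an alkene. Two bonds form: N9-C3 and N5-C7. N9-C3 forms between the azide nitrogen that carries the methyl group and the methylene end of the alkene. N5-C7 forms between the terminal azide nitrogen and the alkene carbon that carries the nitro group. No atom leaves either partner, and no bond is lost outright. C3-C7 drops to a single bond, and N9-N6 drops to a single bond. On the left stand two molecules. One is methyl azide, a chain of three nitrogens with the formal plus charge on N6 and the formal minus charge on N5. The other is an alkene with two hydrogens on C3 and with a methyl group and a nitro group on C7. On the right stands one molecule, a triazoline. It holds one five-membered ring of three nitrogens and two carbons. The ring's one double bond lies between N6 and N5, and neither atom has a formal charge now. C7 carries four different substituents and is drawn with a defined configuration. Each reaction energy is taken between the separate, relaxed molecules of the two sides; all energies are electronic energies in the gas phase; the geometries come from B3LYP-D3(BJ)/def2-SVP and stay the same at both levels. From M06-2X/def2-TZVP to ωB97M-V/def2-TZVP this step's reaction energy goes from -27.2 kcal/mol to -30.8 kcal/mol, a shift of -3.6 kcal/mol. For this class (636 counted steps), the same change of level shifts the reaction energy by -3.4 kcal/mol in the median, by -4.0 kcal/mol to -2.8 kcal/mol in eight of ten; this step, one of those counted, lies inside that span. As to a further step of the class, take 3.4 kcal/mol off its reaction energy at M06-2X/def2-TZVP to estimate the one at ωB97M-V/def2-TZVP; the margin is 0.6 kcal/mol, as far as that span reaches from the median; the margin tells how well the one level can stand in for the other in this class, not how accurate either is. This step by the rule: -27.2 kcal/mol less 3.4 kcal/mol comes to -30.6 kcal/mol, where ωB97M-V/def2-TZVP gives -30.8 kcal/mol, a gap of 0.2 kcal/mol, inside the margin.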